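`C/[N:7]=[N+:6](/C)[O-:5].CO[CH:2]=[CH2:4]`

Five atoms form the ring at the saddle point: N7, N6, O5, C4 and C2, and the calculation has this transition state as exo. What can be read from the drawing? In `C/[N:7]=[N+:6](/C)[O-:5]`, N7 and N6 each carry a methyl group and O5 is bonded to N6. In `[CH2:4]=[CH:2]OC`, C2 bears the methoxy group and C4 is the bare methylene end. Two bonds form, N7-C2 and O5-C4. N7-N6 drops to a single bond, and C2-C4 drops to a single bond. The product is `CO[C@@H]1CON(C)N1C`.

Where do the structures of this step come from? The saddle point and the minima on both sides were optimised at B3LYP-D3(BJ)/def2-SVP, in gas phase, and every other level here is a single point on those geometries. A barrier belongs to a level, and two things remain open. What does each other level give for the same structures? And how far does each result stand from the one at the geometry's own level?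

One convention has to be fixed before any energy is named: barriers are counted from the separated molecules; unless something else is named they are given in electronic energy, in the gas phase, at B3LYP-D3(BJ)/def2-SVP. The level that found the saddle point gives a barrier in electronic energy above the separated molecules at B3LYP-D3(BJ)/def2-SVP in the gas phase that comes to 27.6 kcal/mol. The next level to ask keeps the basis set and changes the functional. Its single point yields a barrier in electronic energy above the separated molecules at ωB97X-D/def2-SVP//B3LYP-D3(BJ)/def2-SVP in the gas phase that comes to 31.5 kcal/mol. Then the basis set changes as well, and for this step the calculation arrives at a barrier in electronic energy above the separated molecules at ωB97X-D/6-311+G(d,p)//B3LYP-D3(BJ)/def2-SVP in the gas phase that comes to 34.0 kcal/mol.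

What about the two ends of the step, taken apart from the saddle point? The level of the geometries gives a reaction energy of -14.2 kcal/mol in electronic energy between the separate, relaxed molecules of the two sides at B3LYP-D3(BJ)/def2-SVP in the gas phase. For the same minima, the calculation then has a reaction energy of -19.6 kcal/mol in electronic energy between the separate, relaxed molecules of the two sides at ωB97X-D/def2-SVP//B3LYP-D3(BJ)/def2-SVP in the gas phase. The remaining level brings a reaction energy of -14.9 kcal/mol in electronic energy between the separate, relaxed molecules of the two sides at ωB97X-D/6-311+G(d,p)//B3LYP-D3(BJ)/def2-SVP in the gas phase.

That leaves the second question, asked of the barrier alone and in the same order of levels. How wide is the gap when only the functional is different? Set against B3LYP-D3(BJ)/def2-SVP, ωB97X-D/def2-SVP//B3LYP-D3(BJ)/def2-SVP raises the barrier, counted from the separated molecules, by 3.9 kcal/mol, both in electronic energy in the gas phase. And how wide is it when the basis set is different too? Set against B3LYP-D3(BJ)/def2-SVP, ωB97X-D/6-311+G(d,p)//B3LYP-D3(BJ)/def2-SVP raises the barrier, counted from the separated molecules, by 6.4 kcal/mol, both in electronic energy in the gas phase.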